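Start with what is drawn. The reactant `O=[C:4]1[CH2:2][CH:5]=[CH:1][CH2:9][O:7]1` is a six-membered ring. In it the carbonyl carbon C4 carries an oxygen outside the ring and is joined to the ring oxygen O7 on one side and to the methylene carbon C2 on the other. C2 is attached to C5, and C5 is double-bonded to C1. C1 is attached to the second methylene carbon, C9, and C9 is bonded to O7. Each of the two methylene groups thus sits next to the ring double bond. With labels the whole change is `O=[C:4]1[CH2:2][CH:5]=[CH:1][CH2:9][O:7]1>>O=[C:4]=[O:7].[CH2:2]=[CH:5][CH:1]=[CH2:9]`.

The products are `O=[C:4]=[O:7]` and `[CH2:2]=[CH:5][CH:1]=[CH2:9]`. To get there, C2-C4 breaks and C9-O7 breaks. C2-C5 rises to a double bond, and C1-C9 rises to a double bond as well. O7-C4 gains double-bond character, while C5-C1 drops to a single bond.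

What would one expect from these structures alone? The forecaster reasoned that six electrons shift around a closed loop, so the path should run in one stage with no intermediate on the way. It reasoned that the two breaking bonds are of different kinds and would therefore not move evenly. The forecaster argued that C9-O7 is an allylic bond to oxygen, and that O7 could take up electron density as C4 turns toward its second double bond to oxygen. The forecaster thought C2-C4 had no comparable polar help, so C9-O7 was expected to change before C2-C4. The forecaster judged that losing two single bonds at once should be costly, and that the stable small product would pay back only toward the end. It reasoned that two single bonds are traded for two new double bonds, so the transition state should be central.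

Now walk along the computed path. Two conventions come before any number: barriers are counted from the minimum at the reactant end of the path; unless something else is named they are given in electronic energy, in the gas phase, at B3LYP-D3(BJ)/def2-SVP; and the bond orders are of Wiberg's kind, in the IAO basis.

Look at the two ring bonds near the start of the stretch. 2% into the stretch of the path in which the bonds change, the electronic energy at B3LYP-D3(BJ)/def2-SVP in the gas phase stands at 10.7 kcal/mol above the minimum at the reactant end of the path; C2-C4 is 1.53 Å long (bond order 0.94), C9-O7 is 1.61 Å long (0.85).

The top of the path is the next place to ask about. Where does it lie? The transition state lies at 51% of the stretch of the path in which the bonds change. On its position: the blind forecast that the transition state would be central holds: judged by how far the bond changes have come, the transition state is central.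

How high is it? For the climb, the path itself has a barrier in electronic energy above the minimum at the reactant end of the path at B3LYP-D3(BJ)/def2-SVP in the gas phase that comes to 40.3 kcal/mol. A single-point energy on the same geometries yields a barrier in electronic energy above the minimum at the reactant end of the path at ωB97M-V/def2-TZVP//B3LYP-D3(BJ)/def2-SVP in the gas phase that comes to 45.4 kcal/mol. Set against the geometry level, the blind forecast of 46.0 kcal/mol for the barrier in electronic energy above the minimum at the reactant end of the path at B3LYP-D3(BJ)/def2-SVP in the gas phase came out 5.7 kcal/mol too high.

Which of the two ring bonds moves at which part of the way? C9-O7 reaches half of its change at 41% of the stretch of the path in which the bonds change, and C2-C4 reaches half of its change at 58% of that stretch. As for the sequence, the blind forecast that C9-O7 would change before C2-C4 along the path holds: along the path C2-C4 lags behind C9-O7.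

Is there any stop along the way? The forecast that the path would run in one stage holds: the path runs in one stage.

What remains is to look at the same two contacts near the product end, where the two fragments are separating. 96% into the stretch of the path in which the bonds change, the electronic energy at B3LYP-D3(BJ)/def2-SVP in the gas phase stands at 18.8 kcal/mol above the minimum at the reactant end of the path; C2-C4 is 2.33 Å long (bond order 0.10), C9-O7 is 2.46 Å long (0.03).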